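`CC(=O)OCc1ccc([N:8]2[CH2:6][C:3]2(C#N)C#N)cc1`

Which number is "the barrier", when one saddle point can be quoted in several ways?

Let us take one step and start from its drawing. The reactant holds a three-membered ring of one nitrogen and two carbons. In that ring, N8 carries an aryl group with an acetoxymethyl substituent, C3 carries two cyano groups, and C6 is a methylene. The reaction as drawn is `CC(=O)OCc1ccc([N:8]2[CH2:6][C:3]2(C#N)C#N)cc1>>CC(=O)OCc1ccc([N+:8](=[CH2:6])[C-:3](C#N)C#N)cc1`. The step drawn here, read from left to right, is a ring opening of an aziridine to an azomethine ylide. The bond C3-C6 breaks. N8-C6 rises to a double bond. On the right-hand side, N8 has a formal positive charge and C3 a formal negative one.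

Two questions stay open. How high is the saddle point between these two ends? And how far does that height move when we change the kind of energy we count?

One convention comes before any number. Energies are given in electronic energy at ωB97M-V/def2-TZVP//B3LYP-D3(BJ)/def2-SVP in the gas phase, unless something else is named, and a barrier is counted from the reactant at its lowest located minimum. For the bare electronic energy, the calculation finds a barrier of 32.5 kcal/mol in electronic energy above the reactant at its lowest located minimum at ωB97M-V/def2-TZVP//B3LYP-D3(BJ)/def2-SVP in the gas phase.

Now we go through the kinds of energy, one at a time. Zero-point energy is the vibrational energy that a molecule retains at absolute zero. With that term included, the step has a barrier of 31.1 kcal/mol in electronic energy with zero-point energy above the reactant at its lowest located minimum at ωB97M-V/def2-TZVP//B3LYP-D3(BJ)/def2-SVP in the gas phase. Taken as a shift, going from electronic energy to electronic energy with zero-point energy at B3LYP-D3(BJ)/def2-SVP in the gas phase lowers the barrier, counted from the reactant at its lowest located minimum, by 1.4 kcal/mol.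

Enthalpy comes next, and here the step shows a barrier of 31.2 kcal/mol in enthalpy above the reactant at its lowest located minimum at ωB97M-V/def2-TZVP//B3LYP-D3(BJ)/def2-SVP in the gas phase. Free energy follows, where the harmonic treatment yields a barrier of 30.8 kcal/mol in free energy (harmonic, 1 atm) above the reactant at its lowest located minimum at ωB97M-V/def2-TZVP//B3LYP-D3(BJ)/def2-SVP in the gas phase. Treating the low modes after Grimme, we arrive at a barrier of 31.0 kcal/mol in free energy (low modes after Grimme, 1 atm) above the reactant at its lowest located minimum at ωB97M-V/def2-TZVP//B3LYP-D3(BJ)/def2-SVP in the gas phase.

The standard state is the final choice on our way. In the molar standard state, the harmonic treatment yields a barrier of 30.8 kcal/mol in free energy (harmonic, 1 M) above the reactant at its lowest located minimum at ωB97M-V/def2-TZVP//B3LYP-D3(BJ)/def2-SVP in the gas phase. The treatment after Grimme yields a barrier of 31.0 kcal/mol in free energy (low modes after Grimme, 1 M) above the reactant at its lowest located minimum at ωB97M-V/def2-TZVP//B3LYP-D3(BJ)/def2-SVP in the gas phase.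

That leaves the question of where the step leads. The step has a 6.9 kcal/mol reaction energy in electronic energy between the minima at the two ends of the path at ωB97M-V/def2-TZVP//B3LYP-D3(BJ)/def2-SVP in the gas phase. It also has a -1.2 kcal/mol reaction energy in electronic energy between the minima at the two ends of the path at B3LYP-D3(BJ)/def2-SVP in the gas phase.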